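A: One bond has to be made in `CC[C:8]#[N+:1][N-:5]/[CH:3]=[CH:6]/C>>CC[C:8]1=[N:1][N:5]=[CH:3][C@H:6]1C`, and that is C8-C6. No bond is drawn as breaking outright, but others change on the way across.

B: Which ones, as drawn?

A: C8-N1 is a triple bond on the left and a double bond on the right. C3-C6 drops to a single bond, and N5-C3 rises to a double bond.

B: And the formal charges?

A: The left side carries a plus on N1 and a minus on N5. The right side carries no formal charge.

B: What does the new bond join?

A: The open chain runs C8, N1, N5, C3, C6, with an ethyl group on C8 and a methyl group on C6. Joining the two ends of that chain gives a ring of five atoms, and C6 becomes a stereocentre.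

A: The step drawn here, read from left to right, is a 1,5-electrocyclisation of an N-vinyl nitrile imine.

B: Where do the geometries come from?

A: The saddle point and the minima on both sides were optimised at B3LYP-D3(BJ)/def2-SVP, in the gas phase. Every other level is a single point on those geometries.

B: Then the questions are these. Which way does each other level shift the barrier, and by how much? How high is the barrier at each level? What happens to the reaction energy?

A: Unless the sentence names something else, read every energy as electronic energy at B3LYP-D3(BJ)/def2-SVP in the gas phase and every barrier as measured from the reactant at its lowest located minimum.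

B: Take the shifts ahead of the barriers. What does the dispersion term do at the geometry's own level?

A: At B3LYP-D3(BJ)/def2-SVP, in electronic energy, the D3(BJ) dispersion term lowers the barrier, counted from the reactant at its lowest located minimum, by 2.3 kcal/mol.

B: And with the same functional on another basis set?

A: With B3LYP-D3(BJ)/def2-SVP as the reference, B3LYP-D3(BJ)/6-31G(d)//B3LYP-D3(BJ)/def2-SVP gives a barrier, counted from the reactant at its lowest located minimum, that is 2.3 kcal/mol lower, in electronic energy in the gas phase.

B: What about another functional on another basis set, M06-2X/def2-TZVP?

A: With B3LYP-D3(BJ)/def2-SVP as the reference, M06-2X/def2-TZVP//B3LYP-D3(BJ)/def2-SVP moves the barrier, counted from the reactant at its lowest located minimum, by no more than 0.3 kcal/mol, in electronic energy in the gas phase: the two values count as about the same.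

B: Now the barriers themselves, in that same order of levels.

A: The barrier in electronic energy above the reactant at its lowest located minimum in the gas phase, always with the saddle point and the minima on both sides as optimised at B3LYP-D3(BJ)/def2-SVP, comes to 17.9 kcal/mol at B3LYP-D3(BJ)/def2-SVP, 20.2 kcal/mol at B3LYP/def2-SVP, 15.6 kcal/mol at B3LYP-D3(BJ)/6-31G(d) and 17.6 kcal/mol at M06-2X/def2-TZVP.

B: Now the reaction energies, level by level, in the same order. What does the ring closure come to?

A: The step from `C/C=C/[N-][N+]#CCC` to `CCC1=NN=C[C@H]1C` comes out with a -36.1 kcal/mol reaction energy at B3LYP-D3(BJ)/def2-SVP in the gas phase, in electronic energy, between the reactant and the product, each at its lowest located minimum. Next comes a -33.1 kcal/mol reaction energy at B3LYP/def2-SVP//B3LYP-D3(BJ)/def2-SVP in the gas phase, in electronic energy, between the reactant and the product, each at its lowest located minimum. The third entry is a -40.1 kcal/mol reaction energy at B3LYP-D3(BJ)/6-31G(d)//B3LYP-D3(BJ)/def2-SVP in the gas phase, in electronic energy, between the reactant and the product, each at its lowest located minimum. The fourth is a -43.2 kcal/mol reaction energy at M06-2X/def2-TZVP//B3LYP-D3(BJ)/def2-SVP in the gas phase, in electronic energy, between the reactant and the product, each at its lowest located minimum.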